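Exam question: which bonds change when this chlorinated alkene takes an oxygen atom from a peroxy acid, and how high is the barrier of that step?

The alkene `C/[CH:2]=[CH:1]/Cl` carries a chlorine atom and a hydrogen on C1, a methyl group and a hydrogen on C2, and the chlorine and the methyl group are drawn trans across the double bond. The peroxy acid `C[C:10](=[O:8])[O:3][OH:4]` has a methyl group on its carbonyl carbon C10. C10 also holds the carbonyl oxygen O8 and the peroxide oxygen O3. O3 is joined to O4, and O4 bears the hydrogen H4.

The reaction as drawn is `C/[CH:2]=[CH:1]/Cl.C[C:10](=[O:8])[O:3][OH:4]>>C[C@H:2]1[C@H:1](Cl)[O:4]1.C[C:10]([OH:8])=[O:3]`.

The product `C[C@@H:2]1[O:4][C@H:1]1Cl` is a three-membered ring of two carbons and one oxygen. The oxygen in that ring is O4, which starts out in the peroxy acid. On the alkene side, C2-O4 forms and C1-O4 forms, so one oxygen bridges both alkene carbons, and C2-C1 drops to a single bond. On the acid side, O4-O3 breaks and O4-H4 breaks. H4 stays with the acid fragment: H4-O8 forms, so the former carbonyl oxygen O8 becomes the hydroxyl oxygen of the second product, `C[C:10](=[O:3])[OH:8]`. In that product O3-C10 rises to a double bond and C10-O8 drops to a single bond. The carbon-chlorine bond stays as drawn on both sides, as do both methyl groups. Three bonds form and two break, and all eight changes belong to one step, with one saddle point between the minima on either side. What remains is the height of that saddle point.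

Energies are electronic, at B3LYP-D3(BJ)/def2-SVP; the barrier is counted from the complex of the two partners; each number in a solvent rests on single points at the gas-phase geometries and is set against the gas phase; 0.5 kcal/mol or less counts as about the same. The calculation gives a barrier of 19.9 kcal/mol in the gas phase. In the conductor-like model acetonitrile lowers the barrier by 3.0 kcal/mol and toluene lowers it by 1.5 kcal/mol. In SMD acetonitrile lowers the barrier by 1.6 kcal/mol and toluene lowers it by 0.7 kcal/mol. The two continuum models part most for acetonitrile: SMD gives a barrier 1.4 kcal/mol higher than the conductor-like model. By charge is meant the IAO charge. The named atoms are, as drawn, the alkene carbons C1 and C2, the peroxide oxygens O3 and O4, the carbonyl carbon C10, the carbonyl oxygen O8 and the hydrogen H4; at them C2-O4, C1-O4 and H4-O8 form, O4-H4 and O4-O3 break, O3-C10 rises to a double bond, and C2-C1 and C10-O8 drop to single bonds. Signs aside, the named atoms bear about as much charge at the transition state as at the reactant end of the path. Take 100 steps computed alike whose named atoms bear about as much charge, signs aside, at the transition state: acetonitrile in the conductor-like model lowers the barrier in 51 of them, leaves it about the same in 33 and raises it in 16; this step is among the 51 with the lower barrier; in SMD acetonitrile lowers this step's barrier.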